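Student: Which groups sit on the reacting atoms of this step, and which bonds are new in the product?

Tutor: Let us take it slowly and read everything off the drawing, `CC(=O)[C:8]#[N+:4][S-:7].O=S(=O)(c1ccc(Cl)cc1)[C:6]#[N:2]>>CC(=O)[c:8]1[n:4][s:7][c:6](S(=O)(=O)c2ccc(Cl)cc2)[n:2]1`.

As drawn, from left to right, this step is a 1,3-dipolar cycloaddition of a nitrile sulfide to a nitrile.

On the left, the nitrile sulfide is a chain of three atoms. C8 is triple-bonded to N4, N4 carries a formal plus charge, and S7, bonded to N4 at the end of the chain, carries a formal minus charge. C8 bears an acetyl group, attached through its carbonyl carbon, and S7 bears no substituent.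

The nitrile partner has C6 triple-bonded to N2. N2 is a terminal atom with no substituent. C6 bears a sulfonyl group, whose sulfur holds two oxygens and a benzene ring with a chlorine para to that sulfur.

On the right stands one molecule with no formal charges, and it contains a five-membered ring. That ring runs through C8, N4, S7, C6 and N2, and closes back on C8. Two bonds form: C8-N2 joins the carbon of the nitrile sulfide to the nitrogen of the nitrile, and S7-C6 joins the sulfur to the nitrile carbon. No connection between drawn atoms is lost. C8-N4 and N2-C6, each a triple bond on the left, stand as ring bonds on the right.

All energies are electronic energies in the gas phase; reaction energies are differences between the separate, relaxed molecules of the two sides; the geometries come from B3LYP-D3(BJ)/def2-SVP and stay the same at both levels.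

At M06-2X/def2-TZVP this step's reaction energy is -63.2 kcal/mol; at ωB97M-V/def2-TZVP it is -68.2 kcal/mol; that is a shift of -5.0 kcal/mol.

Over 61 counted steps of this class, shifts run from -5.6 kcal/mol to -4.2 kcal/mol in eight cases of ten, with a median of -5.0 kcal/mol; this step is among those counted and lies inside that span.

Given a further step of the class, take 5.0 kcal/mol off the value at M06-2X/def2-TZVP, and the result estimates that step's reaction energy at ωB97M-V/def2-TZVP, allowing 0.8 kcal/mol, as far as that span reaches from the median; such a margin covers the move from one level to the other and says nothing of the error left at the second.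

Worked on this step, -63.2 kcal/mol less 5.0 kcal/mol makes -68.2 kcal/mol: the value at ωB97M-V/def2-TZVP, to the tenth.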